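Start with what sits around the reacting atoms. The carbon next to the carbonyl belongs to a three-membered ring, also bears a cyclobutyl group, and carries no hydrogen. The carbonyl carbon holds its oxygen and a chain of three nitrogens, the azide. As drawn: `O=[C:8]([N:2]=[N+:6]=[N-:1])[C:9]1(C2CCC2)CC1>>[N:1]#[N:6].O=[C:8]=[N:2][C:9]1(C2CCC2)CC1`. The step drawn here, read from left to right, is a Curtius rearrangement.

Now read the left side by its labels. C9 is the ring carbon that bears the cyclobutyl group, and it is joined to C8, the carbonyl carbon. The third neighbour of C8 is N2, the inner nitrogen of the chain. N2 has a single bond to C8 and a double bond to N6. N6 has a double bond to N1, the end of the chain. The positive formal charge stands on N6 and the negative one on N1, while N2 carries none.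

One molecule stands on the left, the acyl azide `[N-]=[N+]=NC(=O)C1(C2CCC2)CC1`, and two stand on the right: the nitrogen molecule `N#N` and the isocyanate `O=C=NC1(C2CCC2)CC1`.

Two bonds break in this step: C9-C8, which ties the ring carbon to the carbonyl, and N2-N6, which ties the inner nitrogen to the rest of the chain. One bond forms, C9-N2. C8-N2 rises to a double bond. N6-N1, drawn double in the azide, rises to a triple bond, and the two formal charges are gone on the right. In the isocyanate, N2 now bears C9 and C8 alone, and C8 bears N2 and its oxygen alone.

Geometries from B3LYP-D3(BJ)/def2-SVP; on them electronic energies in the gas phase, barriers from the reactant at its lowest located minimum. 35.2 kcal/mol at M06-2X/def2-TZVP, 31.1 kcal/mol at ωB97M-V/def2-TZVP: this step's barrier moves by -4.1 kcal/mol between the two. Its class, 203 steps computed alike, has a median of -3.8 kcal/mol for that change, with eight of ten from -4.3 kcal/mol to -3.4 kcal/mol: this step lies inside that span. For a next step of this class computed alike: add the class's median to the barrier at M06-2X/def2-TZVP and allow for 0.5 kcal/mol: so near the sum came to the barrier at ωB97M-V/def2-TZVP in eight of ten or more of these steps. Tried on this step: 31.4 kcal/mol expected, 31.1 kcal/mol found at ωB97M-V/def2-TZVP: off by 0.3 kcal/mol, inside the allowance.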